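Both reactions start from the same aldehyde, `O=CCc1ccc(F)cc1`, and both join it to a diene built on the same four-carbon chain. With every reacting atom labelled, the bromo member is `Br/[CH:7]=[CH:1]/[CH:2]=[CH2:9].Fc1ccc(C[CH:4]=[O:3])cc1>>Fc1ccc(C[C@@H:4]2[CH2:9][CH:2]=[CH:1][C@H:7](Br)[O:3]2)cc1`, and the hydrogen member is `[CH2:9]=[CH:2][CH:1]=[CH2:7].Fc1ccc(C[CH:4]=[O:3])cc1>>Fc1ccc(C[C@H:4]2[CH2:9][CH:2]=[CH:1][CH2:7][O:3]2)cc1`. The bond-making is drawn alike in the two. Two new bonds form, C9-C4 and C7-O3, and the product carries a six-membered ring that contains O3. Inside the chain, C2-C1 rises to a double bond, C9-C2 drops to a single bond and C1-C7 drops to a single bond. In the aldehyde, C4-O3 drops to a single bond. In both members the reacting atoms form a ring of six atoms at an endo transition state.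

One thing differs, the group on C7: a bromo group in one diene, a hydrogen in the other. The change therefore sits directly on a reacting atom, the carbon on which the new bond to O3 forms. C9, at the opposite end of the chain, carries no new group. What does this single exchange do to the barrier? What happens at each of the two new bonds, how evenly do they change, and where does each reaction end?

Unless something else is named, an energy here is an electronic energy at ωB97M-V/def2-TZVP on geometries from B3LYP-D3(BJ)/def2-SVP in the gas phase and a barrier is counted from the separated molecules. In the calculation, going from the hydrogen member to the bromo member lowers the barrier in electronic energy above the separated molecules at ωB97M-V/def2-TZVP//B3LYP-D3(BJ)/def2-SVP in the gas phase by 1.6 kcal/mol, from 24.4 kcal/mol to 22.8 kcal/mol.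

Now the transition states. The bond orders are of Wiberg's kind, in the IAO basis, at B3LYP-D3(BJ)/def2-SVP. The group stands on C7. The bond to ask about next is C7-O3. How far has it come in each member? The share of its change in bond order that C7-O3 has made at the transition state of the hydrogen member, 35%, is larger than that at the transition state of the bromo member, 25%.

The other new bond closes at the far end of the chain, and the two bonds can also be viewed as a pair. How do the members compare there? The two members are about the same in the mean share of their change in bond order that the two forming bonds have made and the share of its change in bond order that C9-C4 has made, all at the transition state. Which of the two new bonds has come further in the bromo member? C9-C4 is further along than C7-O3 at the transition state of the bromo member. How evenly do the new bonds change in each member? The synchronicity at the transition state of the bromo member, 0.64, is smaller than that at the transition state of the hydrogen member, 0.83.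

The bromo member ends in `Fc1ccc(C[C@@H]2CC=C[C@H](Br)O2)cc1`, the hydrogen member in `Fc1ccc(C[C@H]2CC=CCO2)cc1`. How do these two endpoints compare? The reaction energy in electronic energy between the separate, relaxed molecules of the two sides at ωB97M-V/def2-TZVP//B3LYP-D3(BJ)/def2-SVP in the gas phase for the hydrogen member, -28.5 kcal/mol, is higher than that for the bromo member, -31.7 kcal/mol.

A last look at the two barriers belongs to the method behind the geometries. The barrier in electronic energy above the separated molecules at B3LYP-D3(BJ)/def2-SVP in the gas phase for the hydrogen member, 17.7 kcal/mol, is higher than that for the bromo member, 16.1 kcal/mol.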